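In `C[C:8](C)([C:6]#[CH:3])[OH:5]>>C[C:8](C)=[C:6]=[CH:3][OH:5]`, O5-C3 is the bond to be made and C8-O5 the bond to be broken. The steps classed with this one are steps that start from one molecule, taken from two public data sets and computed anew; they share one pattern of bonds with it: a carbon-oxygen bond forms, a carbon-oxygen bond breaks, a carbon-carbon single bond becomes a double bond and a carbon-carbon triple bond becomes a double bond. Membership goes by the changing bonds and by which of them share an atom, not by what else the molecule bears; the largest member has 8 non-hydrogen atoms.

What is the reactant? The molecule `[CH:3]#[C:6][C:8](C)(C)[OH:5]` is a tertiary alcohol with a terminal alkyne. C8 carries two methyl groups, the hydroxyl oxygen O5 and the alkyne carbon C6. C6 is triply bonded to C3, and C3, the end of the chain, bears one hydrogen.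

What happens to the oxygen? O5 leaves C8 and attaches to C3, at the other end of the alkyne.

Which carbon-carbon bonds change with it? C6-C3 goes from a triple bond to a double bond, and C8-C6 rises to a double bond.

Where do the reacting atoms stand at the saddle point? There C8, C6, C3 and O5 form a ring of four atoms.

What is new in the product? The molecule `C[C:8](C)=[C:6]=[CH:3][OH:5]` is an allenol. C6 now bears two double bonds and no other atom, C8 bears its two methyl groups and its double bond, and C3 bears the hydroxyl group and its hydrogen.

The geometries come from B3LYP-D3(BJ)/def2-SVP; the barriers, electronic energies in the gas phase, count from the minimum at the reactant end of the path.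

63.9 kcal/mol at B3LYP/def2-SVP, 63.4 kcal/mol at B3LYP-D3(BJ)/def2-SVP: this step's barrier moves by -0.5 kcal/mol between the two. That move has a median of -0.8 kcal/mol in its class (34 steps computed alike) and runs from -1.4 kcal/mol to -0.5 kcal/mol in eight of ten: this step lies at the upper edge of that span. Take the barrier at B3LYP/def2-SVP of a next step computed alike and add the median of its class; the barrier at B3LYP-D3(BJ)/def2-SVP should lie within 0.6 kcal/mol of that: eight of ten or more of the counted steps lay inside. Left as it stands, this step's 63.9 kcal/mol at B3LYP/def2-SVP lies 0.5 kcal/mol from its barrier at B3LYP-D3(BJ)/def2-SVP; the class's median added gives a sum of 63.1 kcal/mol, 0.3 kcal/mol away: within the allowance. The 34 steps counted include this step.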